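The forecaster's first thought on seeing `C[C@H]1[C@@H](O)[C@@H](O)[C@H](O)[C@@H]1[N@@H+:6](Cc1ccccc1)[C@@](Oc1ccccc1)(OC(C)(C)C)[O-:10].c1ccc[nH:5][c:2]1=[O:1]>>[C@@H]1([C@H]([C@H](O)[C@@H]([C@H]1C)[N:6]([C@@](OC(C)(C)C)([OH:10])Oc1ccccc1)Cc1ccccc1)O)O.[OH:1][c:2]1[n:5]cccc1` was about charge: it reasoned that the charge-separated adduct would be a very high-energy species.

Before you go on with that thought, read the drawing for yourself. What stands on the left? The substrate has a ring of five carbon atoms with a methyl group and three hydroxyl groups on it. N6 bears that ring, a benzyl group, H6 and a carbon that also holds O10, a phenoxy group and a tert-butoxy group. N6 carries a formal plus and O10 a formal minus. In the pyridone, N5 carries H5 and C2 carries O1. What stands on the right? O10 carries the former H5, O1 carries the former H6, and neither N6 nor O10 has a formal charge. So two bonds form, O10-H5 and H6-O1, and two break, N6-H6 and N5-H5.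

The step is a proton relay by way of 2-pyridone that turns a zwitterionic tetrahedral adduct into the neutral form.

How high should the barrier be? The forecaster reasoned that the alkoxide oxygen O10 would be a powerful base with two other oxygens on its carbon. It reasoned that the ammonium at N6 would be a strong acid because of the electron-poor carbon beside it. The forecaster concluded that the reactant minimum should be shallow and that the barrier should be low.

And what should the transition state look like? The forecaster pictured H5 moving first because the alkoxide would pull hardest. It expected H5 to lie closer to O10 than to N5. It reasoned that the negative charge developing on the pyridone would then draw H6 from N6. It expected that proton to be only partly transferred at the saddle point.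

Now you turn to the calculation.

OrbMol v2 (a neural network potential) yielded both energies and geometries.

The scale is gas-phase electronic energy, from the path's first minimum, save where noted; at the reactant end the molecules form a single complex.

So how high is the climb? The calculation arrives at a barrier that comes to 9.4 kcal/mol. The blind forecast of 3.0 kcal/mol for the barrier ended up 6.4 kcal/mol too low. Next comes a reaction energy of 5.1 kcal/mol between the minima at either end, the products staying together as one complex. The path began from a single starting conformer.

Now look at the bonds, one at a time. Bond orders are of Wiberg's kind, from GFN2-xTB. Begin with the nitrogen of the pyridone. The reactant has N5-H5 measuring 1.03 Å in the path's first minimum, and the saddle point has N5-H5 of length 1.21 Å at the saddle point. That same structure carries N5-H5 with a bond order of 0.50.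

What about the oxygen of the pyridone? The saddle point holds H6-O1 measuring 1.03 Å at the transition state and H6-O1 with a bond order of 0.71, beside O1-C2 with a bond order of 1.23. The product has H6-O1 measuring 0.99 Å in the path's last minimum.

And the oxygen of the adduct? The transition state shows an O10-H5 length of 1.28 Å at the transition state. For this distance, the guess of 1.15 Å for O10-H5 ended up 0.13 Å too short. The guess that H5 would lie closer to O10 than to N5 at the saddle point did not hold. The same structure carries O10-H5 with a bond order of 0.37, and the product has an O10-H5 separation of 1.00 Å in the path's last minimum.

What remains for you is the bond at N6. The reactant has N6-H6 measuring 1.05 Å in the path's first minimum. The saddle point pairs N6-H6 with a bond order of 0.14 at the saddle point with an N6-H6 length of 1.65 Å at the saddle. The forecast of 1.20 Å for N6-H6 ended up 0.45 Å too short. The guess that H5 would move first did not hold either, since the transfer of H6 is further along at the saddle point. The potential stands in for ωB97M-V/def2-TZVPD. The energy of the saddle point was lowered by three tenths of a kcal/mol, to agree with DFT on related steps.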